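The bonds that change in this step carry their atom labels in the reaction as drawn: `CO[C:2](C)=[C:8]=O.FC[CH:6]=[O:4]>>CO[C@:2]1(C)[C:8](=O)[O:4][C@@H:6]1CF`. The step drawn here, read from left to right, is a [2+2] cycloaddition of a ketene with a carbonyl compound to a beta-lactone.

One molecule is the ketene `CO[C:2](C)=[C:8]=O`. Its C2 bears a methoxy group and a methyl group and is doubly bonded to C8, and C8 is doubly bonded in turn to an oxygen atom that carries no label. The other molecule is the aldehyde `FC[CH:6]=[O:4]`. Its C6 bears one hydrogen and a fluoromethyl group and is doubly bonded to O4.

Two bonds form, and each joins one molecule to the other. C2-C6 is a new carbon-carbon bond, between the substituted carbon of the ketene and the carbonyl carbon of the aldehyde. C8-O4 is a new carbon-oxygen bond, between the carbonyl carbon of the ketene and the aldehyde oxygen. Two double bonds change as well: C2-C8 drops to a single bond, and C6-O4 drops to a single bond. The other double bond at C8, to the unlabelled oxygen, is drawn on both sides of the arrow. The methoxy and methyl groups remain on C2, and the hydrogen and the fluoromethyl group remain on C6. Every atom of both molecules reappears in the product, and no fragment leaves.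

The product is `CO[C@:2]1(C)[C:8](=O)[O:4][C@@H:6]1CF`. New in it is a four-membered ring of C2, C8, O4 and C6, a cyclic ester with C8 as its carbonyl carbon. C2 now bears the methoxy group, the methyl group, C8 and C6; C6 now bears the hydrogen, the fluoromethyl group, O4 and C2. Each of these two ring carbons is drawn as a stereocentre with a defined configuration.

Counted from the separated molecules; in this class two molecules meet at the saddle point; all at B3LYP-D3(BJ)/def2-SVP, geometries and harmonic frequencies too, as ideal gases at 298.15 K and 1 atm each. A Gibbs free energy of activation adds to the electronic barrier the changes in zero-point energy, thermal enthalpy and, times minus the temperature, entropy. The barrier goes from 13.1 kcal/mol in electronic energy to 27.3 kcal/mol in free energy: by +14.2 kcal/mol. The entropy term alone comes to +13.7 kcal/mol: at the saddle point two molecules move as one unit, and free motion has turned into vibration. Four in five of 380 counted reactions of the class show a correction from +13.6 kcal/mol to +15.1 kcal/mol, median +14.2 kcal/mol; here it lies inside that range. For a further reaction of the class: its electronic barrier plus 14.2 kcal/mol, margin 0.9 kcal/mol: enough in at least four of five counted reactions. For this reaction the sum is 27.3 kcal/mol, the computed barrier 27.3 kcal/mol: a gap of 0.0 kcal/mol, inside the margin.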